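Bonds to make in `N#C[C:4]1=[CH:1][CH:6]=[CH:7]CC1.O=[N+]([O-])[C:2]#[C:9]C(F)(F)F>>N#C[C@@:4]12CC[C@@H:7]([CH:6]=[CH:1]1)[C:2]([N+](=O)[O-])=[C:9]2C(F)(F)F`: C4-C9 and C7-C2. Bonds to break: one link each out of C4-C1, C6-C7 and C9-C2, with no atom pair coming apart.

The step drawn here, read from left to right, is a Diels-Alder reaction with an alkyne as the dienophile.

Left side, the diene: a six-membered carbon ring with two conjugated double bonds, a cyano group at one end of that conjugated run, and two methylene groups closing the ring. In labels, C4-C1 and C6-C7 are the double bonds, and C1-C6 is the single bond between them. C4 carries the cyano group and C7 carries a hydrogen; the two methylene carbons link C7 back to C4.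

The partner is an alkyne with a different group at each end. C2 carries a nitro group, C9 carries a trifluoromethyl group, and C9-C2 is the triple bond.

Pairing to keep straight: the cyano-bearing C4 bonds to the trifluoromethyl-bearing C9, and C7 bonds to the nitro-bearing C2.

Right side: one bicyclic molecule, with C4 and C7 as bridgeheads joined by three two-carbon bridges. One bridge is the pair of methylene groups, one is C1 and C6, and one is C9 and C2. C4-C1 drops to a single bond, and so does C6-C7. C1-C6 rises to a double bond. C9-C2 is drawn as a double bond here. C4 has four carbon neighbours: the cyano carbon, a methylene carbon, C1 and C9. C7 has its hydrogen plus a methylene carbon, C6 and C2.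

The energies are electronic, in the gas phase; reaction energies are differences between the separate, relaxed molecules of the two sides; both levels are run on one set of geometries, from B3LYP-D3(BJ)/def2-SVP.

The reaction energy of this step is -62.1 kcal/mol at M06-2X/def2-TZVP, -66.4 kcal/mol at ωB97M-V/def2-TZVP: the reaction energy shifts by -4.3 kcal/mol.

In this class, with 121 steps counted, the median shift is -4.1 kcal/mol, with eight of ten between -5.1 kcal/mol and -3.3 kcal/mol; this step, one of those counted, lies inside that span.

For a further step of this class, its reaction energy at M06-2X/def2-TZVP less 4.1 kcal/mol stands for the one at ωB97M-V/def2-TZVP, with a margin of 1.0 kcal/mol, that span's farthest reach from its median; such a margin covers the move from one level to the other and says nothing of the error left at the second.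

For this step the rule yields -62.1 kcal/mol less 4.1 kcal/mol, that is -66.2 kcal/mol; the value computed at ωB97M-V/def2-TZVP is -66.4 kcal/mol, 0.2 kcal/mol away, inside the margin.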